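Which numbers can be quoted as the barrier of this one saddle point, and what does each of them count? The structures as drawn: `C([C@@H](Oc1c([CH:7]=[O:10])cnc(Nc2ccc(cc2)S(=O)(N)=O)n1)C)C.[OH:5][C:9]([C@@H]1CCC[N:1]1/[CH:4]=[CH:11]/C)=O>>c1(Nc2ncc(c(O[C@H](CC)C)n2)[C@@H:7]([OH:10])[C@H:11](/[CH:4]=[N+:1]2\[C@@H](CCC2)[C:9]([O-:5])=O)C)ccc(cc1)S(N)(=O)=O`. In the substrate the formyl carbon C7, double-bonded to O10, sits on a pyrimidine ring, next to the ring carbon that bears the sec-butoxy group. In the propanal proline enamine, C11 carries a methyl group and is double-bonded to C4, and C4 sits on the ring nitrogen N1; the ring carbon next to N1 holds the carboxylic acid group, with H5 on O5. The change drawn is an addition of a proline enamine to an aldehyde. C7-C11 forms, O10-H5 forms and H5-O5 breaks; C4-C11 becomes a single bond, N1-C4 turns into a double bond and C7-O10 falls to a single bond. The product carries a formal positive charge on N1 and a formal negative charge on O5. How high does the saddle point stand in each kind of energy, and from which zero is that height counted?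

For the heights, barriers count from the isolated molecules, in gas-phase electronic energy, if nothing else is said. The origin of energies and coordinates is a neural network potential named OrbMol v2. The step has a barrier of 7.1 kcal/mol, in electronic energy, above the separated molecules. Free energy is the next kind. The treatment of low modes after Grimme places the entropy of each vibration between that of a harmonic oscillator and that of a free rotor, the closer to the rotor the softer the vibration, while zero-point energy and enthalpy stay harmonic. On the scale of free energy (1 atm, 298 K, low modes after Grimme), the barrier counted from the separated molecules lies 16.4 kcal/mol above its value in electronic energy. The step then has a barrier of 23.5 kcal/mol, in free energy, above the separated molecules. The path was followed from a single starting conformer.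

From where is the barrier counted? The two partners can be taken apart or as the pair they form. From the partners' complex the electronic barrier is 10.4 kcal/mol higher than from the isolated molecules. That gives a barrier of 17.5 kcal/mol, in electronic energy, above the complex of the two partners. Beside it stands a barrier of 18.3 kcal/mol, in free energy, above the partners' complex.

The step shows a reaction energy of 2.6 kcal/mol, in electronic energy, from one end of the path to the other (a count that starts at the reactant complex). The potential approximates ωB97M-V with def2-TZVPD. To agree with DFT on steps of this kind, the energy of the saddle point was lowered by three tenths of a kcal/mol. Zero-point energy is not part of the electronic energies, and a hydrogen moves in this step.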